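`Cl[C:5]([CH:6]=[C:9]=[O:8])=[O:10].C[C:1](c1cc(F)cc(F)c1)=[O:2]>>C[C@:1]1(c2cc(F)cc(F)c2)[O:10][C:5](Cl)=[CH:6][C:9](=[O:8])[O:2]1`

`Cl[C:5]([CH:6]=[C:9]=[O:8])=[O:10].C[C:1](c1ccccc1F)=[O:2]>>C[C@@:1]1(c2ccccc2F)[O:10][C:5](Cl)=[CH:6][C:9](=[O:8])[O:2]1`

Taken from left to right as drawn, the one reaction is a [4+2] cycloaddition of an alpha-oxoketene with a carbonyl compound to a 1,3-dioxin-4-one and so is the other.

The single change between the two reactions is the aryl group on C1: a 3,5-difluorophenyl group in the 3,5-difluorophenyl member, a 2-fluorophenyl group in the 2-fluorophenyl member. The left-hand side of each member holds two molecules. One is the same in both: the ketene carbon C9 carries O8 and is double-bonded to C6, and C6 is joined to C5, which bears chlorine and O10. The other is a ketone, with C1 double-bonded to O2 and carrying a methyl group and the aryl group. The right-hand side of each member is one molecule with a six-membered ring. Its ring atoms run C1, O10, C5, C6, C9, O2. Two bonds form, the same in both members: O10-C1 and C9-O2. O10-C5, C6-C9 and C1-O2 each drop to a single bond, and C5-C6 rises to a double bond. On both sides the aryl group is bonded directly to C1, an atom whose bonds change. In the 2-fluorophenyl member its one fluorine stands on the ring carbon next to the carbon bonded to C1. In the 3,5-difluorophenyl member its two fluorines stand on the two ring carbons separated from that carbon by one ring atom each.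

Lower means more negative or less positive, and a lower member is named only where the two differ by more than 1.0 kcal/mol; what is compared throughout is the electronic reaction energy in the gas phase; structures are not part of the comparison: reactants and products are those optimised at B3LYP-D3(BJ)/def2-SVP for both levels; right-hand side less left-hand side, taken between the separate, relaxed molecules of the two sides: that is either member's reaction energy. At B3LYP/def2-SVP, -9.4 kcal/mol is computed as the reaction energy of the 3,5-difluorophenyl member, -8.2 kcal/mol as that of the 2-fluorophenyl member: the 3,5-difluorophenyl member is lower in reaction energy by 1.2 kcal/mol. The 3,5-difluorophenyl member has a reaction energy of -17.5 kcal/mol at B3LYP-D3(BJ)/def2-SVP, the 2-fluorophenyl member one of -16.3 kcal/mol; the 3,5-difluorophenyl member's reaction energy is the lower of the two, by 1.2 kcal/mol. The difference, the 2-fluorophenyl member's reaction energy less the 3,5-difluorophenyl member's, is what a formal exchange would cost or give: the 2-fluorophenyl member's reaction forwards together with the 3,5-difluorophenyl member's backwards. As the level changes, the 3,5-difluorophenyl member's reaction energy shifts by -8.1 kcal/mol, the 2-fluorophenyl member's by -8.1 kcal/mol; the difference is +1.2 kcal/mol both times: unchanged to the tenth. Within the class (824 counted pairs from 468 reactions), this change of level shifts a reaction energy by 5.6 kcal/mol and the difference within a pair by 0.5 kcal/mol, median sizes; in eight pairs out of ten the difference changes by at most 1.1 kcal/mol; ranking is possible at B3LYP/def2-SVP for 568 pairs: at B3LYP-D3(BJ)/def2-SVP the ranking comes out the same in 499, opposite in 1, too close to call in 68; this pair was itself counted. Given a further pair from this class, the difference at B3LYP-D3(BJ)/def2-SVP can be put equal to the one at B3LYP/def2-SVP, a rule that is off by 1.1 kcal/mol or less eight times out of ten; the ranking is kept in 499 of 568 ranked pairs; for a single reaction energy the median shift is 5.6 kcal/mol, two times the difference's 0.5 kcal/mol or more; what is measured is the change of level, not the error of either level. The rule holds exactly here: the difference is the same to the tenth at both settings; the 3,5-difluorophenyl member stays the lower member, at B3LYP/def2-SVP and at B3LYP-D3(BJ)/def2-SVP.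

How often such an estimate holds was counted on some computed cases of the class; for further cases it may hold less often.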